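`c1ccc([N-:7][N+:5]#[CH:8])cc1.C1CC1[C:9]#[CH:2]>>c1ccc(-[n:7]2[n:5][cH:8][cH:2][c:9]2C2CC2)cc1`

`c1ccc([N-:7][N+:5]#[CH:8])cc1.C[C:9]#[CH:2]>>C[c:9]1[n:7](-c2ccccc2)[n:5][cH:8][cH:2]1`

The pair shown is made of two reactions of a single class: each time, from left to right as drawn, a 1,3-dipolar cycloaddition of a nitrile imine to an alkyne.

A single group separates the two reactions: C9 carries a cyclopropyl ring in the cyclopropyl member and a methyl group in the methyl member. The left-hand side of each holds two molecules. One is the same in both members, a chain of three atoms in which C8, bearing one hydrogen, is triple-bonded to N5, and N5 is singly bonded to N7; N5 has a formal positive charge, N7 a formal negative charge, and N7 carries a phenyl ring. The other is a terminal alkyne whose triple bond joins C2, bearing one hydrogen, to C9. The right-hand side of each holds one molecule, a five-membered ring of N7, N5, C8, C2 and C9 with no formal charges. Two bonds are new there: C8-C2 and N7-C9. Gone are the triple bonds C8-N5 and C2-C9, whose atom pairs stay bonded within the ring. The changed group stands directly on C9, an atom whose bonds change, on both sides: on an alkyne carbon at the left, and at the right on a ring carbon bonded to N7 and C2.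

For both members the reaction energy is taken between the separate, relaxed molecules of the two sides, right-hand side less left-hand side; gas phase and electronic energy are common to the four reaction energies; reaction energies are ranked with their signs, the more negative being the lower, and not ranked at 1.0 kcal/mol or less apart; the four numbers rest on the structures optimised at B3LYP-D3(BJ)/def2-SVP.

Taken at M06-2X/def2-TZVP, the reaction energy is -105.5 kcal/mol in the cyclopropyl member's case and -104.6 kcal/mol in the methyl member's: a difference of 0.9 kcal/mol, too close to call.

The cyclopropyl member's reaction energy at ωB97M-V/def2-TZVP amounts to -109.8 kcal/mol, the methyl member's to -108.7 kcal/mol; the difference comes to 1.1 kcal/mol, and the lower value belongs to the cyclopropyl member.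

The methyl member's reaction energy less the cyclopropyl member's equals the energy of an exchange on paper, in which the methyl member's reaction runs forwards and the cyclopropyl member's backwards.

The shifts from M06-2X/def2-TZVP to ωB97M-V/def2-TZVP are -4.3 kcal/mol (the cyclopropyl member) and -4.1 kcal/mol (the methyl member); that takes the difference from +0.9 kcal/mol to +1.1 kcal/mol: a change of 0.2 kcal/mol.

From 199 reactions of this class 190 pairs were formed and counted: the median sizes are 4.2 kcal/mol for the shift of a reaction energy and 0.3 kcal/mol for the change of a difference; in eight pairs out of ten the change stays at 0.6 kcal/mol or less; ranking is possible at M06-2X/def2-TZVP for 137 pairs: at ωB97M-V/def2-TZVP the ranking comes out the same in 130, opposite in none, too close to call in 7; the pairs counted for the class include this pair.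

Given a further pair from this class, the difference at ωB97M-V/def2-TZVP can be put equal to the one at M06-2X/def2-TZVP, a rule that is off by 0.6 kcal/mol or less eight times out of ten; the ranking is kept in 130 of 137 ranked pairs; a difference changes by 0.3 kcal/mol in the median, a reaction energy on its own shifts by 4.2 kcal/mol: at least twice as much; whether either level is right in itself, these counts do not say.

For this pair the rule is off by 0.2 kcal/mol, a miss within the 0.6 kcal/mol that covers eight pairs in ten; no ranking can be given at M06-2X/def2-TZVP; at ωB97M-V/def2-TZVP the cyclopropyl member is the lower.

How often such an estimate holds was counted on some computed cases of the class; for further cases it may hold less often.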